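In the reactant `[C-:2]#[N+:7][c:9]1ccccc1COC`, the aryl ring carries N7 on C9, and N7 is triply bonded to the terminal carbon C2. As drawn, N7 bears a formal positive charge and C2 a formal negative one. The ring position next to C9 holds a methoxymethyl group. In the product `COCc1cccc[c:9]1[C:2]#[N:7]`, C2 is attached to C9 and N7 is the terminal atom of a cyano group. The C9-C2 bond forms and the C9-N7 bond breaks. As drawn, from left to right, this step is a rearrangement of an isocyanide to a nitrile.

From the structures one would expect the cost to lie in the motion of the cyanide unit. The forecaster reasoned that this unit must pivot through a geometry with neither end well bonded to C9. It reasoned that the charge separation of the isocyanide would be partly lost ahead of the new carbon-carbon bond. The aryl group was expected to give the cyclic transition state a small stabilisation through its pi system. The ortho methoxymethyl group should stay disengaged and add only a small perturbation. The forecaster judged that the product should lie below the reactant because the neutral triple-bonded arrangement would be far more favourable than the charge-separated isocyanide. Conjugation of the cyano group with the ring was expected to add a little further stabilisation.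

For the numbers that come next, energies are given in electronic energy at ωB97M-V/def2-TZVP//B3LYP-D3(BJ)/def2-SVP in the gas phase, unless something else is named, and a barrier is counted from the reactant at its lowest located minimum. The calculation assigns this step a 36.0 kcal/mol barrier in electronic energy above the reactant at its lowest located minimum at ωB97M-V/def2-TZVP//B3LYP-D3(BJ)/def2-SVP in the gas phase. The blind forecast of 39.0 kcal/mol for the barrier in electronic energy above the reactant at its lowest located minimum at ωB97M-V/def2-TZVP//B3LYP-D3(BJ)/def2-SVP in the gas phase lies 3.0 kcal/mol over the calculated value. The minimum at the reactant end of the path is a starting point of its own, and from there the saddle point stands at a 36.0 kcal/mol barrier in electronic energy above the minimum at the reactant end of the path at ωB97M-V/def2-TZVP//B3LYP-D3(BJ)/def2-SVP in the gas phase.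

Next comes the level of theory. On the geometries optimised at B3LYP-D3(BJ)/def2-SVP, the saddle point's and those of the minima on both sides, the barrier in electronic energy above the reactant at its lowest located minimum in the gas phase comes to 40.9 kcal/mol at B3LYP-D3(BJ)/def2-SVP, 37.1 kcal/mol at M06-2X/6-31G(d), 37.3 kcal/mol at ωB97X-D/6-311+G(d,p), 37.8 kcal/mol at ωB97X-D/def2-TZVP and 36.0 kcal/mol at ωB97M-V/def2-TZVP. The comparison with the geometry's own level runs through three of these. Set against B3LYP-D3(BJ)/def2-SVP, M06-2X/6-31G(d)//B3LYP-D3(BJ)/def2-SVP lowers the barrier, counted from the reactant at its lowest located minimum, by 3.8 kcal/mol, both in electronic energy in the gas phase. Likewise, set against B3LYP-D3(BJ)/def2-SVP, ωB97X-D/6-311+G(d,p)//B3LYP-D3(BJ)/def2-SVP lowers the barrier, counted from the reactant at its lowest located minimum, by 3.6 kcal/mol, both in electronic energy in the gas phase. In the third comparison, set against B3LYP-D3(BJ)/def2-SVP, ωB97X-D/def2-TZVP//B3LYP-D3(BJ)/def2-SVP lowers the barrier, counted from the reactant at its lowest located minimum, by 3.1 kcal/mol, both in electronic energy in the gas phase.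

The step as a whole comes with a -20.2 kcal/mol reaction energy in electronic energy between the separate, relaxed molecules of the two sides at ωB97M-V/def2-TZVP//B3LYP-D3(BJ)/def2-SVP in the gas phase. As for the two ends of the step, the blind forecast of -24.0 kcal/mol for the reaction energy in electronic energy between the separate, relaxed molecules of the two sides at ωB97M-V/def2-TZVP//B3LYP-D3(BJ)/def2-SVP in the gas phase lies 3.8 kcal/mol under the calculated value.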